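`C[C:2]([CH3:9])=[CH:3]/[CH:7]=[N:1]/c1cccc(Br)c1>>C[C:2](=[CH2:9])/[CH:3]=[CH:7]\[NH:1]c1cccc(Br)c1`

`C[C:2]([CH3:9])=[CH:3]/[CH:7]=[N:1]/c1cccc(C(F)F)c1>>C[C:2](=[CH2:9])/[CH:3]=[CH:7]\[NH:1]c1cccc(C(F)F)c1`

Read from left to right, both reactions drawn here are of one class: each is a [1,5] sigmatropic shift of hydrogen from a methyl group, cis to the imine carbon and facing the lone pair of nitrogen, to the nitrogen of a 1-azadiene, giving a dienamine.

The single change between the two structures is one substituent on the benzene ring: the bromo member carries a bromine atom where the difluoromethyl member carries a difluoromethyl group. The rest of the two drawings is identical. Each reactant is an imine whose nitrogen, N1, bears the substituted ring and is double-bonded to C7. C7 is joined to C3, C3 is double-bonded to C2, and C2 carries two methyl groups, one of them built on C9, which holds H9. The atoms N1, C7, C3, C2 and C9 make up an open chain, and H9 is bonded to one end of it in the reactant and to the other end in the product. In both members the H9-N1 bond forms and the H9-C9 bond breaks. Along the chain, C9-C2 rises to a double bond, C2-C3 drops to a single bond, C3-C7 rises to a double bond and C7-N1 drops to a single bond. The changed group stands in the meta position, on the ring carbon two ring bonds away from the carbon attached to N1. That ring carbon is neither an atom whose bonds change nor a neighbour of one. Each product is a secondary amine: N1 bears the former H9, the ring and C7, and C2 carries the terminal methylene carbon C9 and the remaining methyl group.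

Two barriers that lie 1.0 kcal/mol or less apart count as too close to call; for either member a barrier is the height above the reactant at its lowest located minimum; the barriers are given in electronic energy, all of them at B3LYP-D3(BJ)/def2-SVP; the energies in both media rest on the geometries optimised in the gas phase.

For the bromo member the barrier in the gas phase is 26.4 kcal/mol, for the difluoromethyl member it is 25.5 kcal/mol; the gap, 0.9 kcal/mol, is too close to call.

The bromo member comes to a barrier of 28.0 kcal/mol in a conductor-like polarizable continuum model of acetonitrile, the difluoromethyl member to one of 25.5 kcal/mol: the difluoromethyl member has the lower barrier, by 2.5 kcal/mol.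

Set against the gas phase, the conductor-like model of acetonitrile moves the bromo member's barrier by +1.6 kcal/mol and the difluoromethyl member's by 0.0 kcal/mol; with its sign, as the difluoromethyl member's barrier less the bromo member's, the gap reads -0.9 kcal/mol and then -2.5 kcal/mol: a move of 1.6 kcal/mol.

With 163 pairs of 135 reactions of this class counted, a barrier's move has a median size of 0.5 kcal/mol, a gap's move one of 0.4 kcal/mol, and eight of ten gaps move by no more than 1.0 kcal/mol; 91 of the pairs have a gap that is called in the gas phase: in the conductor-like model of acetonitrile the order is kept in 85 of these, turned round in none and too close to call in 6; this pair is among those counted.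

As for a further pair of this class, what the gap is in the gas phase serves as the estimate in the conductor-like model of acetonitrile, and eight of ten stay within 1.0 kcal/mol of that; against a gap's 0.4 kcal/mol, a barrier's own median move is 0.5 kcal/mol: more, but not twice as much; the 1.0 kcal/mol comes from the spread of the gaps' moves and says nothing of the error of the continuum model.

The gap of this pair moves by 1.6 kcal/mol, which lies beyond the 1.0 kcal/mol that covers eight cases of ten; and an order that cannot be called in the gas phase is called in the conductor-like model of acetonitrile: the lower barrier is the difluoromethyl member's.

How often such an estimate holds was counted on some computed cases of the class; for further cases it may hold less often.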